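The groups on and next to the reacting atoms can be read from the drawing: `C[C@H:9](OC(F)(F)F)[C:2](=O)[CH:1]=[N+:8]=[N-:3]>>C[C@H:9](OC(F)(F)F)[CH:1]=[C:2]=O.[N:8]#[N:3]`. The step drawn here, read from left to right, is a Wolff rearrangement.

The reactant is a diazo ketone with three reacting carbons in a row. C9 is a stereocentre as drawn and carries a methyl group, a hydrogen and a trifluoromethoxy group, joined through its oxygen; its fourth bond runs to the carbonyl carbon C2. C2 bears the carbonyl oxygen and is joined on its other side to C1. C1 carries one hydrogen and the diazo group, in which N8 bears the formal positive charge and N3 the formal negative charge. Neither the fluorines nor the ether oxygen stand among the atoms whose bonds change: the trifluoromethoxy group stays on C9 on both sides of the arrow, as does the methyl group. The carbonyl oxygen stays on C2.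

Five bonds change in this step. C9-C2 breaks and C9-C1 forms, so C9 with its three substituents passes from C2 to the neighbouring carbon C1. C1-N8 breaks, and N8 and N3 leave as a neutral molecule, `[N:8]#[N:3]`; N8-N3, drawn as a double bond in the reactant, is a triple bond in that molecule. C2-C1, drawn as a single bond in the reactant, rises to a double bond. The organic product `C[C@@H:9]([CH:1]=[C:2]=O)OC(F)(F)F` is a ketene: C1 now bears C9 and its hydrogen, and C2 is doubly bonded to C1 and to the oxygen.

Electronic energies in the gas phase, barriers from the reactant at its lowest located minimum; both levels on geometries from B3LYP-D3(BJ)/def2-SVP. The barrier of this step: 48.8 kcal/mol at B3LYP-D3(BJ)/def2-SVP; 43.3 kcal/mol at B3LYP-D3(BJ)/def2-TZVP; the move, -5.5 kcal/mol. For that change the class's median is -5.7 kcal/mol over 97 steps computed alike; eight of ten lie between -6.3 kcal/mol and -4.9 kcal/mol; this step lies inside that span. What to allow for on a next step of this class computed alike: 0.8 kcal/mol around the barrier at B3LYP-D3(BJ)/def2-SVP with the class's median added, as in eight of ten or more of these steps. On this step itself 48.8 kcal/mol with the median added gives 43.1 kcal/mol, 0.2 kcal/mol from the 43.3 kcal/mol at B3LYP-D3(BJ)/def2-TZVP: within that allowance.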